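`C[SiH:9](C)[O:5]/[CH:7]=[CH:2]\[CH:4]=[N:1]\C(F)F`

N1-Si9 is the bond to make and O5-Si9 the bond to break in `C[SiH:9](C)[O:5]/[CH:7]=[CH:2]\[CH:4]=[N:1]\C(F)F>>C[SiH:9](C)[N:1](C(F)F)/[CH:4]=[CH:2]\[CH:7]=[O:5]`.

The step drawn here, read from left to right, is a 1,5-shift of a silyl group from oxygen to nitrogen.

What is the molecule on the left? It is a silyl enol ether and an imine in one chain. Si9 bears two methyl groups and a hydrogen and is bonded to O5. O5 sits on C7, C7 is double-bonded to C2, C2 is single-bonded to C4, and C4 is double-bonded to N1. N1 carries a difluoromethyl group, and C2, C4 and C7 each carry one hydrogen.

What lies between the two reacting heteroatoms? O5 and N1 are the ends of a five-atom chain, with the three carbons C7, C2 and C4 between them.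

What is the molecule on the right? It is an aldehyde and a silylated enamine in one chain. N1 has three single bonds, to Si9, to C4 and to the carbon of the difluoromethyl group. O5 is bonded to C7 alone, as the carbonyl oxygen, and C7 is the aldehyde carbon.

Which bonds of the chain change between the two sides? C7-O5 rises to a double bond and N1-C4 drops to a single bond. C4-C2 rises to a double bond and C2-C7 drops to a single bond.

All energies are electronic energies in the gas phase; the two levels differ in how the energy is computed, not in the structures: the geometries are those of B3LYP-D3(BJ)/def2-SVP; a reaction energy is the difference between the reactant and the product, each at its lowest located minimum.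

This step's reaction energy reads 0.3 kcal/mol at B3LYP-D3(BJ)/def2-SVP and 1.2 kcal/mol at B3LYP-D3(BJ)/def2-TZVP; that is a shift of +0.9 kcal/mol.

In this class, with 38 steps counted, shifts run from +1.1 kcal/mol to +2.2 kcal/mol in eight cases of ten, with a median of +1.5 kcal/mol; among those counted, this step lies under that span.

For a further step of this class, add 1.5 kcal/mol to its reaction energy at B3LYP-D3(BJ)/def2-SVP to estimate the one at B3LYP-D3(BJ)/def2-TZVP, with a margin of 0.7 kcal/mol, that span's farthest reach from its median; the margin tells how well the one level can stand in for the other in this class, not how accurate either is.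

Applied to this step, the rule turns 0.3 kcal/mol into 1.8 kcal/mol (plus 1.5 kcal/mol); at B3LYP-D3(BJ)/def2-TZVP the calculation gives 1.2 kcal/mol; the two values lie 0.6 kcal/mol apart, inside the margin; if the 1.5 kcal/mol is left out, the gap comes to 0.9 kcal/mol; a step beyond the span's end nearer the median can still lie inside the margin, which is the span's longer side.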